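In `CCC(=O)[N-:2][N+:4](C)=[CH2:8].FC(F)[C:5]#[CH:3]>>CCC(=O)[N:2]1[N:4](C)[CH2:8][CH:3]=[C:5]1C(F)F`, the bonds that have to be made are C8-C3 and N2-C5. C8 is the methylene carbon on N4, which carries the positive formal charge, and N2, the acylated nitrogen, carries the negative one. C3 is the terminal alkyne carbon, and C5 bears the difluoromethyl group. No bond is drawn as breaking outright: C8-N4 drops to a single bond, and C3-C5, triple as drawn, stands as a double bond in the product. The product has a five-membered ring through N2, N4, C8, C3 and C5.

As drawn, from left to right, this step is a 1,3-dipolar cycloaddition of an azomethine imine to an alkyne.

The saddle point and the minima on both sides were optimised at B3LYP-D3(BJ)/def2-SVP in gas phase. Every other level here is a single point on those geometries. How high is the barrier at the level of the optimisation? What does each of the other levels give for this saddle point? And how far does each stand from the first number?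

Unless something else is named, barriers are counted from the separated molecules and given in electronic energy, in the gas phase, at B3LYP-D3(BJ)/def2-SVP. For the optimised saddle point the calculation finds a 3.8 kcal/mol barrier in electronic energy above the separated molecules at B3LYP-D3(BJ)/def2-SVP in the gas phase. The first single point gives an 11.7 kcal/mol barrier in electronic energy above the separated molecules at B3LYP/def2-SVP//B3LYP-D3(BJ)/def2-SVP in the gas phase. The next pair of levels shares one functional across two basis sets. One of them comes to an 8.2 kcal/mol barrier in electronic energy above the separated molecules at M06-2X/6-311+G(d,p)//B3LYP-D3(BJ)/def2-SVP in the gas phase. The other comes to a 10.2 kcal/mol barrier in electronic energy above the separated molecules at M06-2X/def2-TZVP//B3LYP-D3(BJ)/def2-SVP in the gas phase. The remaining two levels differ in functional and in basis set. Here the calculation yields a 9.2 kcal/mol barrier in electronic energy above the separated molecules at ωB97X-D/6-311+G(d,p)//B3LYP-D3(BJ)/def2-SVP in the gas phase. The last single point yields a 9.7 kcal/mol barrier in electronic energy above the separated molecules at ωB97M-V/def2-TZVP//B3LYP-D3(BJ)/def2-SVP in the gas phase.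

What do the levels say of the two ends of the path, the separate molecules and the product? The optimised minima carry a reaction energy of -69.9 kcal/mol in electronic energy between the separate, relaxed molecules of the two sides at B3LYP-D3(BJ)/def2-SVP in the gas phase. The first single point has a reaction energy of -62.1 kcal/mol in electronic energy between the separate, relaxed molecules of the two sides at B3LYP/def2-SVP//B3LYP-D3(BJ)/def2-SVP in the gas phase. Next comes a reaction energy of -67.5 kcal/mol in electronic energy between the separate, relaxed molecules of the two sides at M06-2X/6-311+G(d,p)//B3LYP-D3(BJ)/def2-SVP in the gas phase. The pair is completed by a reaction energy of -65.7 kcal/mol in electronic energy between the separate, relaxed molecules of the two sides at M06-2X/def2-TZVP//B3LYP-D3(BJ)/def2-SVP in the gas phase. The calculation then has a reaction energy of -69.2 kcal/mol in electronic energy between the separate, relaxed molecules of the two sides at ωB97X-D/6-311+G(d,p)//B3LYP-D3(BJ)/def2-SVP in the gas phase. The series closes with a reaction energy of -68.3 kcal/mol in electronic energy between the separate, relaxed molecules of the two sides at ωB97M-V/def2-TZVP//B3LYP-D3(BJ)/def2-SVP in the gas phase.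

The dispersion term has a number of its own. At B3LYP-D3(BJ)/def2-SVP, in electronic energy, the D3(BJ) dispersion term lowers the barrier, counted from the separated molecules, by 7.9 kcal/mol. The shift of each remaining single point against the level of the geometry comes in the same order as before. First, in electronic energy in the gas phase, the change from B3LYP-D3(BJ)/def2-SVP to M06-2X/6-311+G(d,p)//B3LYP-D3(BJ)/def2-SVP raises the barrier, counted from the separated molecules, by 4.4 kcal/mol. Next, in electronic energy in the gas phase, the change from B3LYP-D3(BJ)/def2-SVP to M06-2X/def2-TZVP//B3LYP-D3(BJ)/def2-SVP raises the barrier, counted from the separated molecules, by 6.4 kcal/mol. Then, in electronic energy in the gas phase, the change from B3LYP-D3(BJ)/def2-SVP to ωB97X-D/6-311+G(d,p)//B3LYP-D3(BJ)/def2-SVP raises the barrier, counted from the separated molecules, by 5.4 kcal/mol. Finally, in electronic energy in the gas phase, the change from B3LYP-D3(BJ)/def2-SVP to ωB97M-V/def2-TZVP//B3LYP-D3(BJ)/def2-SVP raises the barrier, counted from the separated molecules, by 5.9 kcal/mol.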